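`O=[C:7]1[CH2:1][C@H:4](c2c(F)c(F)c(F)c(F)c2F)[O:6]1>>O=[C:7]=[O:6].Fc1c(F)c(F)c([CH:4]=[CH2:1])c(F)c1F`

`CCC[C@H:4]1[CH2:1][C:7](=O)[O:6]1>>CCC[CH:4]=[CH2:1].O=[C:7]=[O:6]`

Each of the two reactions drawn here, read from left to right, is a loss of carbon dioxide from a beta-lactone ([2+2] cycloreversion to an alkene).

The single change between the two structures is the group on C4. The pentafluorophenyl member carries there a benzene ring with fluorine on all five of its free carbons, joined to C4 through the sixth ring carbon; the propyl member carries a straight chain of three carbons, joined through its end carbon. Each reactant is a lactone built on a four-membered ring of three carbons and one oxygen. Round that ring, in either member, C7 is the carbonyl carbon, C1 is the methylene next to it, C4 is the ring carbon that holds the group and one hydrogen, and O6 is the ring oxygen that closes back onto C7. C4 is a stereocentre, drawn with a defined configuration. In both members the bonds C1-C7 and C4-O6 break, and no bond forms between atoms that were apart. C1-C4 rises to a double bond, and O6-C7 rises to a double bond. The changed group sits directly on C4, a reacting atom that loses its bond to O6 and stays bonded to C1. C7 leaves with both its oxygens as carbon dioxide. C1 and C4 remain as an alkene: the pentafluorophenyl member gives pentafluorostyrene, a vinyl group on the fluorinated ring, and the propyl member gives pentene, with its double bond at the end of the chain.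

The barriers are given at B3LYP-D3(BJ)/def2-SVP, in the gas phase, all of them; a gap is called only where it is larger than 1.0 kcal/mol; each structure is optimised at B3LYP-D3(BJ)/def2-SVP, and the harmonic frequencies are computed on it at the same level; either member's barrier starts from the reactant at its lowest located minimum; to get the zero-point-corrected energy, the harmonic vibrations' zero-point energy is added to the electronic energy.

The pentafluorophenyl member comes to a barrier of 34.1 kcal/mol in electronic energy, the propyl member to one of 36.0 kcal/mol: the pentafluorophenyl member has the lower barrier, by 1.9 kcal/mol.

The pentafluorophenyl member's barrier stands at 31.6 kcal/mol and the propyl member's at 33.2 kcal/mol in the zero-point-corrected energy; the pentafluorophenyl member's is the lower by 1.6 kcal/mol.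

The barriers move by -2.5 kcal/mol for the pentafluorophenyl member and by -2.8 kcal/mol for the propyl member between electronic energy and the zero-point-corrected energy; with its sign, as the propyl member's barrier less the pentafluorophenyl member's, the gap reads +1.9 kcal/mol and then +1.6 kcal/mol: a move of 0.3 kcal/mol.

Over 196 counted pairs, made of 106 reactions of this class, the same change of the kind of energy moves a barrier by 2.5 kcal/mol in the median and a pair's gap by 0.2 kcal/mol, sizes without sign; eight of ten gaps move by 0.3 kcal/mol or less; 151 of the pairs have a gap that is called in electronic energy: in the zero-point-corrected energy the order is kept in 145 of these, turned round in none and too close to call in 6; this pair is among those counted.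

When a further pair of the class is taken up, the gap in electronic energy stands for the gap in the zero-point-corrected energy, give or take 0.3 kcal/mol in eight cases of ten; a barrier by itself moves by 2.5 kcal/mol in the median, at least twice as far as a gap (0.2 kcal/mol); these numbers leave aside how near the harmonic treatment comes to the truth.

The gap of this pair moves by 0.3 kcal/mol, which lies within the 0.3 kcal/mol that covers eight cases of ten; the pentafluorophenyl member has the lower barrier in electronic energy and in the zero-point-corrected energy alike: the order holds.

How often such an estimate holds was counted on some computed cases of the class; for further cases it may hold less often.

With the geometries unchanged, a better level, ωB97M-V/def2-TZVP, gives electronic barriers of 41.4 kcal/mol for the pentafluorophenyl member and 40.5 kcal/mol for the propyl member. By those values the two barriers are too close to rank. With zero-point energy, by the same corrections as above, they become 38.9 kcal/mol for the pentafluorophenyl member and 37.7 kcal/mol for the propyl member, so there the propyl member has the lower barrier, the reverse of the order found above.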